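As drawn, `C=[C:8](C)[C:3](C)=O.[H]/N=[CH:6]\N>>[H]/N=[C:6](\N)[C:3](C)=O.C=[CH:8]C` has a methyl group on each of C3 and C8, a carbonyl oxygen on C3, a methylene end on C8, and two nitrogens on C6. This step is classed by the bonds that change in it: a carbon-carbon bond forms, a carbon-hydrogen bond forms, a carbon-carbon bond breaks and a carbon-hydrogen bond breaks; the other members are steps that start from two molecules, taken from a public data set and computed anew, that share this pattern. Of a structure only the changing bonds, and which of them have an atom in common, decide on membership; 10 non-hydrogen atoms is the largest member's size. The molecule holding C3 and C8, `C=[C:8](C)[C:3](C)=O`, is methyl isopropenyl ketone, in which a single bond joins the carbonyl carbon C3 to the alkene carbon C8. The methylene end is doubly bonded to C8, which carries no hydrogen as drawn. The partner, `[H]/N=[CH:6]\N`, is formamidine: C6 carries H6 as its only hydrogen, and of its two nitrogens one is an imine nitrogen, doubly bonded to C6 and bearing one hydrogen, while the other belongs to an amino group. Two bonds break in the step: C3-C8 breaks, and C6-H6 breaks. Two bonds form: C3-C6 forms, and C8-H6 forms. The atoms C3, C8, H6 and C6 make up a ring of four atoms at the saddle point. In `[H]/N=[C:6](\N)[C:3](C)=O` the new bond C3-C6 places the acetyl group, C3 with its oxygen and methyl group, on the amidine carbon C6, which now bears no hydrogen. In propene, `C=[CH:8]C`, the new bond C8-H6 gives C8 a hydrogen where the acetyl group stood. Barriers from the separated molecules, in electronic energy, in the gas phase, on geometries optimised at B3LYP-D3(BJ)/def2-SVP. Between B3LYP-D3(BJ)/def2-SVP and ωB97M-V/def2-TZVP this step's barrier moves by +5.4 kcal/mol: from 72.0 kcal/mol to 77.4 kcal/mol. Its class, 86 steps computed alike, has a median of +5.7 kcal/mol for that change, with eight of ten from +4.0 kcal/mol to +8.3 kcal/mol: this step lies inside that span. What to allow for on a next step of this class computed alike: 2.6 kcal/mol around the barrier at B3LYP-D3(BJ)/def2-SVP with the class's median added, as in eight of ten or more of these steps. This step's own barriers, 72.0 kcal/mol at B3LYP-D3(BJ)/def2-SVP and 77.4 kcal/mol at ωB97M-V/def2-TZVP, differ by 5.4 kcal/mol; adding the median gives 77.7 kcal/mol and leaves 0.3 kcal/mol: within the allowance. This step is itself among the 86 steps counted.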